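Notes to self, so the numbers stay straight later. Read off the drawing first: `CC[C:1]#[C:7][CH2:5][O:6][S:3]c1ccccc1>>CC[C:1](=[C:7]=[CH2:5])[S@:3](c1ccccc1)=[O:6]`. The ethyl group sits on C1, and C1 is triple-bonded to C7. C7 is joined to the methylene carbon C5, C5 holds O6, and O6 is bonded to S3, which carries the phenyl ring. On the right-hand side S3 is bonded to C1 and carries O6 as a double-bonded oxygen, while C5 is the methylene end of the allene. So C1-S3 forms and C5-O6 breaks. C7-C5 rises to a double bond, O6-S3 rises to a double bond, and C1-C7 drops from a triple to a double bond. At the transition state the reacting atoms form a ring of five atoms.

The step drawn here, read from left to right, is a [2,3]-sigmatropic rearrangement of a propargylic sulfenate to an allenyl sulfoxide.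

Now the forecast from the structures alone. The forecaster reasoned that bending the linear alkyne toward an allene would be easier than bending the alkene of the analogous allylic shift (probably a mistake, since an allyl unit starts out bent and has less bending to do), and on that premise it expected a lower barrier than for the corresponding allyl sulfenate. It thought the phenyl ring would make the sulfur a willing nucleophile toward C1, which is probably mistaken, since a phenyl ring usually leaves sulfur less nucleophilic than an alkyl group does. For the overall energy, the forecaster judged the sulfoxide to be far more stable than the sulfenate ester. It expected the cost of turning an internal alkyne into an allene to trim that gain, and it expected a clearly exothermic step all the same.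

Next, how high the saddle point sits. Convention first: the level is ωB97M-V/def2-TZVP//B3LYP-D3(BJ)/def2-SVP in the gas phase, the energies are given in electronic energy and a barrier is counted from the reactant at its lowest located minimum, unless something else is named. The calculation gives a barrier of 24.5 kcal/mol at ωB97M-V/def2-TZVP//B3LYP-D3(BJ)/def2-SVP in the gas phase, in electronic energy, above the reactant at its lowest located minimum. The blind forecast of 18.0 kcal/mol for the barrier in electronic energy above the reactant at its lowest located minimum at ωB97M-V/def2-TZVP//B3LYP-D3(BJ)/def2-SVP in the gas phase was 6.5 kcal/mol too low.

Same saddle point, other methods: one set of structures, the saddle point and the minima on both sides as optimised at B3LYP-D3(BJ)/def2-SVP, gives a barrier in electronic energy above the reactant at its lowest located minimum in the gas phase of 22.8 kcal/mol at B3LYP-D3(BJ)/def2-SVP, 16.5 kcal/mol at B3LYP-D3(BJ)/def2-TZVP, 30.0 kcal/mol at M06-2X/6-311+G(d,p), 27.6 kcal/mol at ωB97X-D/6-311+G(d,p) and 24.5 kcal/mol at ωB97M-V/def2-TZVP. Each of these can be set against the level of the geometries. First comparison: in electronic energy in the gas phase, the change from B3LYP-D3(BJ)/def2-SVP to B3LYP-D3(BJ)/def2-TZVP//B3LYP-D3(BJ)/def2-SVP lowers the barrier, counted from the reactant at its lowest located minimum, by 6.3 kcal/mol. Second comparison: in electronic energy in the gas phase, the change from B3LYP-D3(BJ)/def2-SVP to M06-2X/6-311+G(d,p)//B3LYP-D3(BJ)/def2-SVP raises the barrier, counted from the reactant at its lowest located minimum, by 7.2 kcal/mol. Third comparison: in electronic energy in the gas phase, the change from B3LYP-D3(BJ)/def2-SVP to ωB97X-D/6-311+G(d,p)//B3LYP-D3(BJ)/def2-SVP raises the barrier, counted from the reactant at its lowest located minimum, by 4.8 kcal/mol.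

Continuum solvent goes last in these notes. For acetonitrile, going from the gas phase to a conductor-like polarizable continuum model of acetonitrile at B3LYP-D3(BJ)/def2-SVP, in electronic energy, moves the barrier, counted from the reactant at its lowest located minimum, by 0.8 kcal/mol: the two values count as about the same. The second acetonitrile model reads alike: going from the gas phase to the SMD (solvation model based on density) continuum model of acetonitrile at B3LYP-D3(BJ)/def2-SVP, in electronic energy, moves the barrier, counted from the reactant at its lowest located minimum, by 0.0 kcal/mol: the two values count as about the same. For toluene, going from the gas phase to a conductor-like polarizable continuum model of toluene at B3LYP-D3(BJ)/def2-SVP, in electronic energy, moves the barrier, counted from the reactant at its lowest located minimum, by 0.4 kcal/mol: the two values count as about the same. The second toluene model: going from the gas phase to the SMD (solvation model based on density) continuum model of toluene at B3LYP-D3(BJ)/def2-SVP, in electronic energy, moves the barrier, counted from the reactant at its lowest located minimum, by 0.2 kcal/mol: the two values count as about the same.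

Now where the step leads. The step ends with a 1.7 kcal/mol reaction energy at ωB97M-V/def2-TZVP//B3LYP-D3(BJ)/def2-SVP in the gas phase, in electronic energy, between the minima at the two ends of the path. The same path shows a 10.3 kcal/mol reaction energy at B3LYP-D3(BJ)/def2-SVP in the gas phase, in electronic energy, between the minima at the two ends of the path. The calculation also has a -0.7 kcal/mol reaction energy at ωB97M-V/def2-TZVP//B3LYP-D3(BJ)/def2-SVP in the gas phase, in electronic energy, between the reactant and the product, each at its lowest located minimum. The blind forecast of -20.0 kcal/mol for the reaction energy in electronic energy between the reactant and the product, each at its lowest located minimum at ωB97M-V/def2-TZVP//B3LYP-D3(BJ)/def2-SVP in the gas phase was 19.3 kcal/mol too low. By experiment this kind of rearrangement runs downhill, even where a calculation makes it uphill: in solution, propargylic sulfenates as a rule turn wholly into the allenyl sulfoxides.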